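Two bonds have to be made and two broken in `C[N:7](C)[CH2:5][CH:9](C)[OH:3]>>C[N:7](C)[CH:9](C)[CH2:5][OH:3]`: C9-N7 and C5-O3 form, and C9-O3 and C5-N7 break. The class of this step gathers steps that start from one molecule, drawn from two public data sets and recomputed alike, in each of which, as here, a carbon-nitrogen bond forms, a carbon-oxygen bond forms, a carbon-nitrogen bond breaks and a carbon-oxygen bond breaks. For the class it counts which bonds change and which of them share an atom, nothing else in the molecule; no member has more than 10 non-hydrogen atoms.

The reactant is a neutral amino alcohol built on a chain of three carbon atoms. Its nitrogen, N7, is a tertiary amine centre that carries two methyl groups and the methylene carbon C5. C5 bears two hydrogens and is joined to C9. C9 carries one hydrogen, a methyl group and the hydroxyl oxygen O3, and the alcohol is secondary. N7 and O3 are linked through C5 and C9 in the reactant. C5 exchanges N7 for O3, and C9 exchanges O3 for N7. At the saddle point the reacting atoms C5, N7, C9 and O3 form a ring of four atoms. The product is again an amino alcohol: C9 now bears N7, and C5 now bears O3 as the oxygen of a primary alcohol.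

Barriers from the minimum at the reactant end of the path, in electronic energy, in the gas phase, on geometries optimised at B3LYP-D3(BJ)/def2-SVP. This step's barrier reads 91.1 kcal/mol at M06-2X/def2-TZVP and 88.8 kcal/mol at ωB97M-V/def2-TZVP, a move by -2.3 kcal/mol. Eight of ten of the 107 steps of its class computed alike show a move between -3.6 kcal/mol and -0.8 kcal/mol, with a median of -2.1 kcal/mol: this step lies inside that span. What carries over to a next step computed alike is the barrier at M06-2X/def2-TZVP plus the class's median, with an allowance of 1.5 kcal/mol, as an estimate of the barrier at ωB97M-V/def2-TZVP: in the class itself that held for eight of ten or more of the steps. Left as it stands, this step's 91.1 kcal/mol at M06-2X/def2-TZVP lies 2.3 kcal/mol from its barrier at ωB97M-V/def2-TZVP; with the median added the sum reads 89.0 kcal/mol and misses by 0.2 kcal/mol: within the allowance. This step is one of the 107 steps counted.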